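Which bonds have to be made and broken when `O=[C:2]=[CH:7]Br.C[Si](C)(C)OC[CH:6]=[O:4]>>C[Si](C)(C)OC[C@H:6]1[C@@H:7](Br)[C:2](=O)[O:4]1` runs, and what sits at each reacting atom?

As drawn, from left to right, this step is a [2+2] cycloaddition of a ketene with a carbonyl compound to a beta-lactone.

The bonds to be made are C7-C6 and C2-O4. Two double bonds change on the way: C7-C2 drops to a single bond, and C6-O4 drops to a single bond.

Now take the two molecules one at a time. The ketene is `O=[C:2]=[CH:7]Br`. Its C2 is the central carbon of the chain: it holds a double bond to its own oxygen atom on one side and a double bond to C7 on the other, and it bears no hydrogen. C7 is the end carbon, and it carries one bromine atom and one hydrogen atom.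

The carbonyl partner is `C[Si](C)(C)OC[CH:6]=[O:4]`, an aldehyde. Its C6 bears one hydrogen atom, the double bond to O4, and a methylene group. That methylene group is joined to an oxygen atom, and this oxygen carries a silicon atom with three methyl groups. O4 has no other substituent. None of the bonds in this silyl ether chain stands among those that change.

What is new in the product, `C[Si](C)(C)OC[C@H:6]1[C@@H:7](Br)[C:2](=O)[O:4]1`, is a ring of four atoms, closed by C7-C6 and C2-O4, with O4 as its ring oxygen and C2 as its carbonyl carbon. C7 now bears the bromine on a saturated ring carbon, and C6 bears the silyl ether chain; both are drawn as stereocentres.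

Barriers from the separated molecules, in electronic energy, in the gas phase, on geometries optimised at B3LYP-D3(BJ)/def2-SVP. At B3LYP/def2-SVP this step's barrier is 20.0 kcal/mol, at B3LYP-D3(BJ)/def2-SVP 11.9 kcal/mol: a move by -8.1 kcal/mol. Its class, 357 steps computed alike, has a median of -5.8 kcal/mol for that change, with eight of ten from -7.6 kcal/mol to -4.4 kcal/mol: this step lies under the lower end of that span. In eight of ten or more of these steps the class's median, added to the barrier at B3LYP/def2-SVP, gave the barrier at B3LYP-D3(BJ)/def2-SVP to within 1.8 kcal/mol: on a next step of the class computed alike allow for that much. For this step the sum is 14.2 kcal/mol and the barrier at B3LYP-D3(BJ)/def2-SVP 11.9 kcal/mol: 2.3 kcal/mol apart, outside the allowance.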